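`[N-:2]=[N+:1]=[O:7].C[C:5]#[C:4]c1ccccc1Cl`

The alkyne carries a methyl group on C5 and a chlorophenyl group on C4, with the chlorine ortho to the carbon bonded to C4. Its partner carries no substituent: O7 and N2 are the two ends of a chain of three atoms, with N1 in the middle. The reaction as drawn is `[N-:2]=[N+:1]=[O:7].C[C:5]#[C:4]c1ccccc1Cl>>C[c:5]1[o:7][n:1][n:2][c:4]1-c1ccccc1Cl`.

As drawn, from left to right, this step is a 1,3-dipolar cycloaddition of nitrous oxide to an alkyne.

What does the left side hold? Two separate molecules. Nitrous oxide is drawn with a double bond on each side of N1, a formal positive charge on N1 and a formal negative charge on N2. The alkyne is neutral, and C5 and C4 share its triple bond.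

What does the right side hold? One neutral molecule, built around a five-membered ring of O7, N1, N2, C4 and C5.

Which bonds are new? Two bonds form. O7-C5 joins the oxygen end of nitrous oxide to the methyl-bearing carbon, and N2-C4 joins its nitrogen end to the carbon bearing the chlorophenyl group.

Which bonds are gone? No connection between two atoms breaks, and neither molecule loses an atom. O7-N1 drops to a single bond, C5-C4 is a double bond in the ring, and the two formal charges are gone.

In this class two molecules become one; everything here is at B3LYP-D3(BJ)/def2-SVP in the gas phase, the geometries and harmonic frequencies too; both reaction energies are taken between the separate, relaxed molecules of the two sides, the reactant side's energy being taken off the product side's; 298.15 K, every species an ideal gas at 1 atm.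

The correction of this step is +16.3 kcal/mol: its reaction energy is -43.5 kcal/mol in electronic energy and -27.2 kcal/mol in free energy.

The entropy term alone comes to +14.4 kcal/mol: the product is one molecule where two moved and turned freely, and that motion is now vibration; the rest of the correction, +1.9 kcal/mol, is zero-point energy and thermal enthalpy.

Over 22,021 computed steps of every class in which two molecules become one (up to 28 non-hydrogen atoms), +18.1 kcal/mol is the median correction, and from +16.1 kcal/mol to +19.7 kcal/mol lie four in five; for a similar step of a class not counted here: add 18.1 kcal/mol to its electronic reaction energy; margin 2.0 kcal/mol. That margin comes from the classes counted, most of them cycloadditions, and does not hold for every class: many steps that join two molecules add only about 15 kcal/mol.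

Set apart as this class, 56 counted steps show a median correction of +15.6 kcal/mol, with +14.5 kcal/mol to +16.6 kcal/mol for four in five; this step lies inside that range.

On a further step of the class the estimate of the reaction energy in free energy is its electronic reaction energy plus 15.6 kcal/mol, give or take 1.1 kcal/mol, as far as that range reaches from the median; neither margin says how accurate a reaction energy is at this level: each measures the spread of the correction.

For this step the coarser estimate is -25.4 kcal/mol, the computed value -27.2 kcal/mol: 1.8 kcal/mol away, inside the coarser rule's margin of 2.0 kcal/mol.

The class's rule on this step: -43.5 kcal/mol plus 15.6 kcal/mol gives -27.9 kcal/mol, 0.7 kcal/mol from the computed -27.2 kcal/mol, inside the class's margin of 1.1 kcal/mol; of the two the class's rule lands nearer.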